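In `[H]/N=[C:6](/N)[CH:9]=O.C[CH2:2]C>>C[CH:2](C)[CH:9]=O.[H]/N=[CH:6]/N`, C6 and C9 are neighbouring carbons of one molecule and C2 is the central carbon of the other. Sorted by what happens to the bonds, this step stands with steps that start from two molecules, from a public data set, recomputed alike, in which likewise a carbon-carbon bond forms, a carbon-hydrogen bond forms, a carbon-carbon bond breaks and a carbon-hydrogen bond breaks. Membership goes by the changing bonds and by which of them share an atom, not by what else the molecules bear; the largest member has 10 non-hydrogen atoms. The molecule `[H]/N=[C:6](/N)[CH:9]=O` is an amidine with a formyl group on its central carbon: C6 bears an imino group and an amino group, and its third neighbour is C9. C9 is the carbon of the formyl group, with a doubly bonded oxygen and one hydrogen of its own. The partner `C[CH2:2]C` is propane, whose C2 bears two methyl groups, the hydrogen H2 and one further hydrogen. Both molecules are neutral and open-chain as drawn. Four atoms react: C2, H2, C6 and C9. C6-C9 breaks and C2-H2 breaks, while C2-C9 forms and H2-C6 forms. At the saddle point these reacting atoms form a ring of four. The products are isobutyraldehyde, `C[CH:2](C)[CH:9]=O`, whose C2 now bears the formyl group, and formamidine, `[H]/N=[CH:6]/N`, whose C6 now bears the former H2. Gas phase, electronic energies, barriers from the separated molecules; the geometries come from B3LYP-D3(BJ)/def2-SVP. This step's barrier is 74.4 kcal/mol at B3LYP-D3(BJ)/def2-SVP and 78.6 kcal/mol at ωB97M-V/def2-TZVP: it moves by +4.2 kcal/mol. Of its class 86 steps are computed alike: for them that move has a median of +5.7 kcal/mol, and eight of ten lie between +4.0 kcal/mol and +8.3 kcal/mol: this step lies inside that span. Take the barrier at B3LYP-D3(BJ)/def2-SVP of a next step computed alike and add the median of its class; the barrier at ωB97M-V/def2-TZVP should lie within 2.6 kcal/mol of that: of the steps counted, eight of ten or more bear that out. If nothing is added, this step's barrier at B3LYP-D3(BJ)/def2-SVP is 4.2 kcal/mol off the one at ωB97M-V/def2-TZVP; with the median added the sum reads 80.1 kcal/mol and misses by 1.5 kcal/mol: within the allowance. This step belongs to the 86 steps counted.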